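`C[C@H:3]1C[C@H:7]2[O:6][C@@H:8]12`

Three bonds are redrawn in this step, and a fourth changes its order. C3-C7 forms. C3-C8 breaks, and C7-C8 breaks. O6-C8 gains double-bond character. The whole change reads `C[C@H:3]1C[C@H:7]2[O:6][C@@H:8]12>>C[C@H:3]1C[C@H:7]1[O+:6]=[CH-:8]`.

What does that do to the skeleton? In the reactant `C[C@H:3]1C[C@H:7]2[O:6][C@@H:8]12` the carbon C8 is held by three ring bonds: to C3, to C7 and to O6. It belongs both to the three-membered ring with oxygen and to the four-membered carbon ring. Two of those three links are cut, so C8 stays attached through O6 alone. The new link between C3 and C7 closes a three-membered carbon ring that still carries the methyl group on C3. In the product `C[C@H:3]1C[C@H:7]1[O+:6]=[CH-:8]` the oxygen stands outside that ring on C7, drawn with a positive formal charge, and C8 is drawn with a negative one.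

How are the reacting atoms arranged at the saddle point? Three of the four labelled atoms form a ring there, and one of the changing bonds lies outside it.

How high is the climb to that point, and where does the path end in energy? Before any figure a convention is needed: the level is B3LYP-D3(BJ)/def2-SVP in the gas phase and the energies are given in electronic energy, unless something else is named; a barrier is counted from the minimum at the reactant end of the path. The saddle point, optimised there along with the two minima beside it, stands for an 82.2 kcal/mol barrier in electronic energy above the minimum at the reactant end of the path at B3LYP-D3(BJ)/def2-SVP in the gas phase. Between the two ends the calculation finds a reaction energy in electronic energy between the minima at the two ends of the path at B3LYP-D3(BJ)/def2-SVP in the gas phase that comes to 47.0 kcal/mol.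

What remains when the dispersion term is left out and everything else is kept? The single points then show an 82.6 kcal/mol barrier in electronic energy above the minimum at the reactant end of the path at B3LYP/def2-SVP//B3LYP-D3(BJ)/def2-SVP in the gas phase. As for the term itself, at B3LYP-D3(BJ)/def2-SVP, in electronic energy, the D3(BJ) dispersion term moves the barrier, counted from the minimum at the reactant end of the path, by 0.4 kcal/mol, which counts as about the same. The two end points are then separated by a reaction energy in electronic energy between the minima at the two ends of the path at B3LYP/def2-SVP//B3LYP-D3(BJ)/def2-SVP in the gas phase that comes to 46.5 kcal/mol.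

What does the next level say of the same saddle point and the same minima? Its single points yield a 78.9 kcal/mol barrier in electronic energy above the minimum at the reactant end of the path at M06-2X/def2-TZVP//B3LYP-D3(BJ)/def2-SVP in the gas phase. For the difference, set against B3LYP-D3(BJ)/def2-SVP, M06-2X/def2-TZVP//B3LYP-D3(BJ)/def2-SVP lowers the barrier, counted from the minimum at the reactant end of the path, by 3.2 kcal/mol, both in electronic energy in the gas phase. The product end comes with a reaction energy in electronic energy between the minima at the two ends of the path at M06-2X/def2-TZVP//B3LYP-D3(BJ)/def2-SVP in the gas phase that comes to 48.1 kcal/mol.

And the last level of the set? Here the product end is reached with a reaction energy in electronic energy between the minima at the two ends of the path at ωB97M-V/def2-TZVP//B3LYP-D3(BJ)/def2-SVP in the gas phase that comes to 48.3 kcal/mol. The climb comes out as an 80.1 kcal/mol barrier in electronic energy above the minimum at the reactant end of the path at ωB97M-V/def2-TZVP//B3LYP-D3(BJ)/def2-SVP in the gas phase. Held beside the geometry's own level, set against B3LYP-D3(BJ)/def2-SVP, ωB97M-V/def2-TZVP//B3LYP-D3(BJ)/def2-SVP lowers the barrier, counted from the minimum at the reactant end of the path, by 2.1 kcal/mol, both in electronic energy in the gas phase.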